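Read from the drawing, a para-tolyl group sits on one alkene carbon of a ring ketone and a trifluoromethyl group on the other, and each of these two carbons has a methylene neighbour in the ring: `Cc1ccc([C:2]2=[C:5](C(F)(F)F)[CH2:9][C:7](=[O:1])[CH2:4]2)cc1>>Cc1ccc([C:2]([C:5](C(F)(F)F)=[CH2:9])=[CH2:4])cc1.[C-:7]#[O+:1]`. The step drawn here, read from left to right, is a cheletropic loss of carbon monoxide from a cyclic ketone to a diene. The ring of the reactant `Cc1ccc([C:2]2=[C:5](C(F)(F)F)[CH2:9][C:7](=[O:1])[CH2:4]2)cc1` has five members, all of them carbon: C2, C5, C9, C7 and C4. C2 and C5 carry the ring's double bond; C2 bears the para-tolyl group and C5 the trifluoromethyl group. C9 lies between C5 and C7, and C4 lies between C2 and C7. Both C9 and C4 are methylene carbons with two hydrogens each. C7 is the carbonyl carbon, bears O1 and has no hydrogen, and the carbonyl group stands across the ring from the C5-C2 bond. Two bonds break, C9-C7 and C4-C7, and these are the two ring bonds at the carbonyl carbon. C7 departs with O1 as carbon monoxide, `[C-:7]#[O+:1]`. The C7-O1 bond is drawn as a double bond in the ketone and as a triple bond in carbon monoxide, which has a formal negative charge on C7 and a formal positive charge on O1. In the remaining carbon skeleton, C9-C5 rises to a double bond, C2-C4 rises to a double bond and C5-C2 drops to a single bond. The new molecule `[CH2:4]=[C:2]([C:5](=[CH2:9])C(F)(F)F)c1ccc(C)cc1` is an open chain in which C9 and C4 are terminal methylene ends. The geometries come from B3LYP-D3(BJ)/def2-SVP; the barriers, electronic energies in the gas phase, count from the reactant at its lowest located minimum. From B3LYP/def2-SVP to B3LYP-D3(BJ)/def2-SVP this step's barrier goes from 57.5 kcal/mol to 55.8 kcal/mol: by -1.7 kcal/mol. Over 378 steps of the class, computed alike, that change has a median of -1.1 kcal/mol; its middle eight tenths run from -1.8 kcal/mol to -0.6 kcal/mol: this step lies inside that span. Add the class's median to a barrier at B3LYP/def2-SVP: in eight of ten or more of these steps the sum lay within 0.7 kcal/mol of the barrier at B3LYP-D3(BJ)/def2-SVP; on a next step of the class allow for as much. Tried on this step: 56.4 kcal/mol expected, 55.8 kcal/mol found at B3LYP-D3(BJ)/def2-SVP: off by 0.6 kcal/mol, inside the allowance.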